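Which bonds are made and broken in `CCOC[CH2:3][C:7](=O)[CH:4]=[N+:1]=[N-:2]>>CCOC[CH2:3][CH:4]=[C:7]=O.[N:1]#[N:2]`?

The step drawn here, read from left to right, is a Wolff rearrangement.

One bond has to be made, C3-C4, and two have to be broken, C3-C7 and C4-N1. The reactant is a diazo ketone, `CCOC[CH2:3][C:7](=O)[CH:4]=[N+:1]=[N-:2]`. Its carbonyl carbon C7 has two carbon neighbours: the methylene carbon C3 on one side and the diazo carbon C4 on the other. The second bond from C3 to carbon runs to another methylene group, and that group bears the ethoxy group. C4 carries one hydrogen and is doubly bonded to N1; N1 has the formal positive charge, and the terminal N2 has the formal negative charge. On the product side stand two molecules. One is the ketene `CCOC[CH2:3][CH:4]=[C:7]=O`, in which C3 has passed from C7 to C4, and C4 bears C3 and one hydrogen. C7-C4 rises to a double bond, and C7 is bonded only to C4 and the oxygen. The other molecule is dinitrogen, `[N:1]#[N:2]`, with N1-N2 as its triple bond.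

Each barrier stands above the reactant at its lowest located minimum; every barrier here is an electronic energy at B3LYP-D3(BJ)/def2-SVP; the geometries are those optimised in the gas phase, and a solvent model enters by single-point energies on them. From a conductor-like polarizable continuum model of acetonitrile to the SMD (solvation model based on density) continuum model of acetonitrile this step's barrier goes from 44.0 kcal/mol to 45.3 kcal/mol; that makes a shift of +1.3 kcal/mol. With 110 steps of this class counted, the shifts centre on a median of +0.6 kcal/mol, with eight of ten inside +0.3 kcal/mol to +0.8 kcal/mol; this step belongs to those counted and lies above that span. As for a further step of this class, the estimate of the barrier in the SMD model of acetonitrile is the value in the conductor-like model of acetonitrile plus 0.6 kcal/mol, in most cases within 0.3 kcal/mol, the farthest that the span runs from its median; the margin tells how well the one model's barrier can stand in for the other's, nothing on either model's accuracy. Carried out on this step, the rule gives 44.0 kcal/mol plus 0.6 kcal/mol, that is 44.6 kcal/mol, while the SMD model of acetonitrile gives 45.3 kcal/mol; the two lie 0.7 kcal/mol apart, outside the margin; the barrier in the conductor-like model of acetonitrile, left as it is, lies 1.3 kcal/mol from the value computed in the SMD model of acetonitrile.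

How often such an estimate holds was counted on some computed cases of the class; for further cases it may hold less often.

On the same geometries the more reliable ωB97M-V/def2-TZVP puts this step's gas-phase barrier 11.4 kcal/mol lower than B3LYP-D3(BJ)/def2-SVP does.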